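Question: for the step `n1c(SC[CH2:7])oc(-c2cnccc2)n1.[CH2:5]=[CH:8]C(OC)=O>>c1ccncc1-c1nnc(o1)SC[CH2:7][CH2:5][CH:8]C(=O)OC`, which bonds change, what does the transition state look like, and what is the barrier?

The ester group sits on C8, and C5, the other carbon of the double bond, is a terminal methylene carbon. C7 is a methylene end with an unpaired electron. Its neighbour is a methylene carbon bonded to sulfur, and that sulfur stands on a five-membered ring of one oxygen, two nitrogens and two carbons, which also carries a pyridine ring. What happens here is an addition of a carbon radical to an alkene that bears an acceptor group. One bond forms, C7-C5, and none breaks. C5-C8 turns into a single bond, and in the product the unpaired electron stands on C8, next to the ester group.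

How long is the forming bond at the saddle point, and how does C5-C8 there compare with the two sides? The methyl acrylate shows C5-C8 measuring 1.32 Å in the path's first minimum. The computation returns C7-C5 measuring 2.31 Å in the transition structure, alongside C5-C8 measuring 1.35 Å at the saddle point. The product has a C7-C5 separation of 1.54 Å at the path's end and C5-C8 measuring 1.49 Å at the product end of the path.

How high does the barrier lie, and where does the step finish? For the energies, counting starts at the partners' complex, with gas-phase free energy (1 atm, 298 K, Grimme's treatment of low modes). Both energies and geometries were computed with the neural network potential OrbMol v2. The climb comes to a barrier of 8.6 kcal/mol. The step as a whole carries a -21.5 kcal/mol reaction energy from one end of the path to the other. The barrier starts from one conformer and arrangement of the partners, and a lower one may exist. The potential imitates ωB97M-V with def2-TZVPD.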